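`Clc1ccc(/[N:4]=[CH:3]/[C:7]2=[C:5]([CH3:8])CCC2)cc1>>Clc1ccc([NH:4]/[CH:3]=[C:7]2/CCC[C:5]2=[CH2:8])cc1`

`C1CC(/[N:4]=[CH:3]/[C:7]2=[C:5]([CH3:8])CCC2)C1>>C1CC([NH:4]/[CH:3]=[C:7]2/CCC[C:5]2=[CH2:8])C1`

The pair shown is made of two reactions of a single class: each time, from left to right as drawn, a [1,5] sigmatropic shift of hydrogen from a methyl group, cis to the imine carbon and facing the lone pair of nitrogen, to the nitrogen of a 1-azadiene, giving a dienamine.

Single change between the two structures: the group on N4, a 4-chlorophenyl ring in the 4-chlorophenyl member and a cyclobutyl ring in the cyclobutyl member. The rest of the two drawings is the same atom for atom, so one account does for both.

Left-hand side: an imine, with N4 double-bonded to C3. C3 is joined to C7, and C7 is double-bonded to C5 inside a five-membered carbon ring. C5 bears the methyl carbon C8, and H8 is one of the three hydrogens on C8.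

Right-hand side: one molecule again, made of the same atoms, with the former H8 on N4 and two carbon-carbon double bonds outside the ring, on C7 and on C5. C8 is now a methylene end.

Bond by bond: H8-N4 forms and H8-C8 breaks. C3-N4 drops to a single bond, and so does C5-C7. C7-C3 rises to a double bond, and so does C8-C5.

The changed group sits directly on N4, an atom whose bonds change, on both sides. It is attached through one of its ring carbons. On the left it shares N4 with the double bond to C3; on the right it shares N4 with the former H8 and C3. In the 4-chlorophenyl member the chlorine stands para to that attachment, further off from N4.

Lower means more negative or less positive, and a lower member is named only where the two differ by more than 1.0 kcal/mol; only the medium changes; the reaction energies stay electronic and at B3LYP-D3(BJ)/def2-SVP; reactants and products keep their gas-phase structures, and the solvent model is applied to these in a single-point calculation; right-hand side less left-hand side, taken between the reactant and the product, each at its lowest located minimum: that is either member's reaction energy. The 4-chlorophenyl member has a reaction energy of 5.2 kcal/mol in the gas phase, the cyclobutyl member one of 6.7 kcal/mol; the 4-chlorophenyl member's reaction energy is the lower of the two, by 1.5 kcal/mol. Taken in a conductor-like polarizable continuum model of acetonitrile, the reaction energy is 5.0 kcal/mol in the 4-chlorophenyl member's case and 6.4 kcal/mol in the cyclobutyl member's; the 4-chlorophenyl member's reaction energy is the lower of the two, by 1.4 kcal/mol. Subtracting the 4-chlorophenyl member's reaction energy from the cyclobutyl member's gives the energy of a formal exchange: the cyclobutyl member's reaction forwards, the 4-chlorophenyl member's backwards. On going from the gas phase to the conductor-like model of acetonitrile the reaction energy of the 4-chlorophenyl member shifts by -0.2 kcal/mol, the one of the cyclobutyl member by -0.3 kcal/mol; that takes the difference from +1.5 kcal/mol to +1.4 kcal/mol: a change of 0.1 kcal/mol. In this class, where 146 pairs of 120 reactions are counted, signs aside, the median is 0.7 kcal/mol for a reaction energy's shift and 0.9 kcal/mol for a difference's change, and 1.9 kcal/mol bounds the change in eight pairs out of ten; of 95 pairs with a lower member in the gas phase, that member is still the lower in the conductor-like model of acetonitrile in 87, the other one in none, and the call is too close in 8; this pair is one of the pairs counted for the class. If a pair is a new one of this class, the difference in the conductor-like model of acetonitrile can be put equal to the one in the gas phase, a rule that is off by 1.9 kcal/mol or less eight times out of ten; the lower member stays the lower in 87 of 95 pairs that can be ranked; for a single reaction energy the median shift, 0.7 kcal/mol, is not above the 0.9 kcal/mol by which a difference changes; what is measured is the change of medium, not the error of the continuum model. This pair: a change of 0.1 kcal/mol in the difference, within the 1.9 kcal/mol that covers eight pairs in ten; in the gas phase as in the conductor-like model of acetonitrile, the lower reaction energy belongs to the 4-chlorophenyl member.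

How often such an estimate holds was counted on some computed cases of the class; for further cases it may hold less often.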